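A: On seeing `C[C@H]1C[N:9]([CH3:1])[C:2]1=[O:5]` and `C[C@H]1C[N:9]=[C:2]1[O:5][CH3:1]`, the forecaster thought of a methyl group handed from nitrogen to oxygen inside one molecule. As drawn, N9-C1 breaks and C1-O5 forms. N9-C2 rises to a double bond, and C2-O5 drops to a single bond.

B: And the ring of the lactam itself?

A: It has four atoms in both drawn structures and stays closed. The methyl group on the ring carbon opposite the nitrogen is untouched.

B: How did the forecaster get from there to a barrier?

A: The forecaster reasoned that the methyl carbon would have to pass over the carbonyl carbon in a tight four-centred arrangement. It reasoned that a saturated carbon could not keep good overlap with both ends at once. The forecaster pictured a flat, cation-like methyl fragment between nitrogen and oxygen. It expected the shift to be among the hardest thermal processes.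

B: What about the two partial bonds?

A: The forecaster expected both to be stretched, and it expected the breaking bond to be the longer of the two. It argued that the oxygen end would be the smaller one. The forecaster judged the imidate to be the less stable partner, so it expected the saddle point to be pulled toward the product side. Its call for the transition state was therefore late.

B: Then let us go through the computed geometry. Where does the methyl carbon start, and where does it end?

A: The optimised structures show an N9-C1 distance of 1.44 Å at the reactant end of the path and a C1-O5 distance of 1.43 Å at the product end of the path. The reacting atoms form a ring of four atoms at the saddle point.

B: How long is the new contact to oxygen there?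

A: The saddle point has a C1-O5 distance of 2.19 Å at the transition state. On this length, the forecast of 2.00 Å for C1-O5 is 0.19 Å shorter than the calculated value.

B: And the bond to nitrogen?

A: For that one the calculation finds an N9-C1 distance of 2.28 Å. The forecast of 2.15 Å for N9-C1 is 0.13 Å shorter than the calculated value and counts as a hit.

B: Lengths are one measure. What do the bond orders say?

A: A convention comes with them: charges are IAO charges and bond orders are Wiberg bond orders in the IAO basis, at B3LYP-D3(BJ)/def2-SVP. The methyl carbon is held by C1-O5 with a bond order of 0.38 at the transition state and N9-C1 with a bond order of 0.42. Within the amide unit there is N9-C2 with a bond order of 1.52 and C2-O5 with a bond order of 1.44.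

B: How far along is each of the two bonds to C1?

A: C1-O5 stands at 41% of its change in bond order, and N9-C1 stands at 59% of its change in bond order. In the mean, the two forming and breaking bonds have made 50% of their change in bond order on average. As to where the saddle point lies, the blind forecast that the transition state would be late does not hold: the transition state is central.

B: Does nitrogen take up charge as the methyl group leaves?

A: The nitrogen carries a charge of -0.19 e on N9 at the reactant end of the path and a charge of -0.38 e on N9 at the transition state. The path itself is simple: the path has a single stage.

B: Now the energies. Which convention?

A: Throughout, energies are given in electronic energy at ωB97M-V/def2-TZVP//B3LYP-D3(BJ)/def2-SVP in the gas phase, unless something else is named, and a barrier is counted from the minimum at the reactant end of the path. Between the lactam and the imidate the computation yields a reaction energy in electronic energy between the minima at the two ends of the path at ωB97M-V/def2-TZVP//B3LYP-D3(BJ)/def2-SVP in the gas phase that comes to 24.2 kcal/mol.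

B: And the height of the saddle point?

A: The methyl shift meets an 85.8 kcal/mol barrier in electronic energy above the minimum at the reactant end of the path at ωB97M-V/def2-TZVP//B3LYP-D3(BJ)/def2-SVP in the gas phase. Set against that number, the blind forecast of 62.0 kcal/mol for the barrier in electronic energy above the minimum at the reactant end of the path at ωB97M-V/def2-TZVP//B3LYP-D3(BJ)/def2-SVP in the gas phase lies 23.8 kcal/mol under the calculated value.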